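`C=C[C:8]#[N+:9][O-:3].C[C:5]1=[CH:2]C1`

Two bonds to make: C8-C2 forms and O3-C5 forms. Nothing on the list breaks outright. In the same step C8-N9 drops from a triple to a double bond, and C2-C5 drops to a single bond. The whole step, labels on the reacting atoms: `C=C[C:8]#[N+:9][O-:3].C[C:5]1=[CH:2]C1>>C=C[C:8]1=[N:9][O:3][C@:5]2(C)C[C@H:2]12`.

Partner one is `C=CC#[N+][O-]`, or with labels `C=C[C:8]#[N+:9][O-:3]`. Its reacting part is a three-atom chain: C8, then N9, then O3. As drawn, N9 carries the formal plus charge and the terminal O3 the formal minus charge. C8 has one substituent, a vinyl group, with a carbon-carbon double bond of its own. Those two vinyl carbons carry no labels, and none of the listed bonds touches them.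

Partner two is `CC1=CC1`, or with labels `C[C:5]1=[CH:2]C1`. This one is a three-membered carbon ring: C5, C2 and an unlabelled methylene joined to both. The ring double bond runs between C5 and C2. Note the two ends differ: C5 carries a methyl group, C2 carries one hydrogen.

In the transition state the reacting atoms form a ring of five atoms.

The product is `C=CC1=NO[C@]2(C)C[C@H]12`, with labels `C=C[C:8]1=[N:9][O:3][C@:5]2(C)C[C@H:2]12`. Two rings here, sharing the C2-C5 bond. The five-membered ring runs C8, N9, O3, C5, C2, and the three-membered ring is still C5, C2 and the methylene. Where everything ends up: the vinyl group stays on C8, outside the ring, its double bond drawn as in the start. The methyl stays on C5, which now holds no hydrogen. The hydrogen stays on C2. Both C5 and C2 are drawn as stereocentres, and the formal charges on N9 and O3 are gone.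

A card of this reaction's class is counted over 54 reactions that we have computed ourselves, each with a path that joins its two ends; each is, as drawn, a 1,3-dipolar cycloaddition of a nitrile oxide to an alkene; all of them pair a nitrile oxide with a cyclopropene. Energies are electronic energies at ωB97M-V/def2-TZVP//B3LYP-D3(BJ)/def2-SVP in the gas phase; a barrier counts from the separated molecules. From 8.6 kcal/mol to 12.7 kcal/mol run the middle eight tenths of the card's barriers; the median of all is 9.7 kcal/mol. Tried on its own members, each left out in turn, the median of the others misses the calculated barrier by 1.4 kcal/mol on the mean; 70% of these estimates lie within two kcal/mol. This reaction's own estimate, made without it, is 9.7 kcal/mol. The calculation gives a barrier of 9.6 kcal/mol. That lies inside the span of the card's middle eight tenths. The estimate missed by 0.1 kcal/mol, too high; that is smaller than the card's mean error of 1.4 kcal/mol. At the saddle point, for C8-C2 the card's middle eight tenths run from 2.26 Å to 2.31 Å, the card's estimate is 2.28 Å, the calculated length 2.29 Å; for O3-C5 the card's middle eight tenths run from 2.35 Å to 2.52 Å, the card's estimate is 2.43 Å, the calculated length 2.47 Å. As judged by how far its bonds have changed, the saddle point is early.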